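The forecaster saw the drawing of one step, the bonds that change, the level, the medium and the question, and it saw no number from any calculation. The step as drawn is `COC(=O)[N-:4]/[N+:9](C)=[N:1]/C.C[CH:2]=[CH2:5]>>COC(=O)[N:4]1[N:9](C)[N:1](C)[C@H:2](C)[CH2:5]1`.

The step drawn here, read from left to right, is a 1,3-dipolar cycloaddition of an azimine to an alkene.

Partner A is `C/[N:1]=[N+:9](\C)[N-:4]C(=O)OC`, which bears N1, N4 and N9, and partner B is `[CH2:5]=[CH:2]C`, which bears C2 and C5.

In partner A, N4 carries the formal negative charge and the ester group. N9 stands in the middle with the formal positive charge and a methyl group, and N1 at the other end carries a methyl group of its own. In partner B, C2 bears the methyl group and C5 is the methylene end. The bonds N1-C2 and N4-C5 form, while N1-N9 and C2-C5, both drawn double on the left, each drop to a single bond on the right. The product holds a five-membered ring of three nitrogens and two carbons. The drawing leaves three questions open: how long the new bonds are at the saddle point, what that saddle point looks like, and how high it lies.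

What could be reasoned from the drawing alone? The forecaster reasoned that N4 would be the nucleophilic end of partner A and would attack C5. It expected C5 to be the more electrophilic end of partner B, which is probably mistaken, since the methyl group on C2 is a weak donor and makes C5 the more nucleophilic end. The forecaster thought the methyl group on C2 should hold N1-C2 further out. It expected N1-C2 to be the longer bond at the transition state and N4-C5 the shorter one. The forecaster assumed that both new bonds should be partly formed at that point. It concluded that the transition state should be central. The forecaster thought partner A should be fairly reactive because of its positive middle nitrogen. It reasoned that partner B should offer no activating group. It concluded that the barrier should come from these two points weighed together.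

The first question concerns the saddle point itself. The calculation locates it with a single imaginary frequency of 355i cm-1, and the path has a single stage.

The new bond at the methyl-bearing carbon comes next. The optimised structure has N1-C2 measuring 2.20 Å at the transition state, against N1-C2 measuring 1.47 Å at the product end of the path. The blind forecast of 2.35 Å for N1-C2 at the transition state was 0.15 Å too long, which counts as a hit.

The other new bond runs to the nitrogen with the ester group. Here the saddle point shows N4-C5 measuring 2.06 Å, and the closed ring has N4-C5 measuring 1.47 Å at the product end of the path. The blind forecast of 2.15 Å for N4-C5 at the transition state was 0.09 Å too long, which counts as a hit.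

Next comes the look of the saddle point. By bond order is meant the Wiberg bond order in the IAO basis, by charge the IAO charge, at B3LYP-D3(BJ)/def2-SVP. How far have the bonds come? Between the two ends of the partners the calculation has a bond order of 0.37 for N1-C2 at the transition state and a bond order of 0.39 for N4-C5. Inside the partners, the same structure has a bond order of 1.33 for N1-N9 and a bond order of 1.48 for C2-C5. N1-C2 stands at 37% of its change in bond order, and N4-C5 stands at 40% of its change in bond order. The two forming bonds have made 39% of their change in bond order on average, with a synchronicity of 0.97 at the transition state. The blind forecast that the transition state would be central does not hold: the transition state is early.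

The last question is the energy of the step. Unless something else is named, an energy here is an electronic energy at ωB97M-V/def2-TZVP on geometries from B3LYP-D3(BJ)/def2-SVP in the gas phase, and a barrier is counted from the separated molecules. This step's numbers are for its endo transition state. Closing the ring comes with a reaction energy of -49.1 kcal/mol in electronic energy between the separate, relaxed molecules of the two sides at ωB97M-V/def2-TZVP//B3LYP-D3(BJ)/def2-SVP in the gas phase.

The saddle point can be split into what each partner pays to take its shape and what the two partners give back to each other. The 9.8 kcal/mol of electronic energy to distort partner A, the 8.8 kcal/mol of electronic energy to distort partner B and the electronic interaction energy of -11.9 kcal/mol between them add up to the barrier of 6.7 kcal/mol in electronic energy above the separated molecules at B3LYP-D3(BJ)/def2-SVP in the gas phase.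

How high is the saddle point across the methods applied to it? On the geometries optimised at B3LYP-D3(BJ)/def2-SVP, the saddle point's and those of the minima on both sides, the barrier in electronic energy above the separated molecules in the gas phase comes to 6.7 kcal/mol at B3LYP-D3(BJ)/def2-SVP, 12.5 kcal/mol at B3LYP-D3(BJ)/def2-TZVP, 9.1 kcal/mol at M06-2X/6-31G(d), 9.6 kcal/mol at ωB97X-D/def2-SVP and 14.2 kcal/mol at ωB97M-V/def2-TZVP. The blind forecast of 17.0 kcal/mol for the barrier in electronic energy above the separated molecules at ωB97M-V/def2-TZVP//B3LYP-D3(BJ)/def2-SVP in the gas phase was 2.8 kcal/mol too high.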